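`F[CH2:1][C:9][Cl:3]`

H1-C1 breaks, H1-C9 forms, and C1-C9 rises to a double bond. In plain terms, one hydrogen moves between two neighbouring carbons. The starting structure is `F[CH2:1][C:9][Cl:3]`. C1 carries the fluorine and two hydrogens, H1 being one of them. C9 carries Cl3 and is joined to C1, and as drawn it has just two bonds and no hydrogen at all. Worth writing down what stays put: the fluorine stays on C1, Cl3 stays on C9, and the second hydrogen stays on C1. No atom leaves the molecule. Once the former H1 sits on C9, each carbon of the new double bond holds one hydrogen and one halogen.

The fork is in the name of the product, and the list of bonds is common to both routes. One route is `F[CH2:1][C:9][Cl:3]>>F/[CH:1]=[CH:9]\[Cl:3]`, the other `F[CH2:1][C:9][Cl:3]>>F/[CH:1]=[CH:9]/[Cl:3]`. The Z-alkene `F/[CH:1]=[CH:9]\[Cl:3]` has the fluorine and Cl3 on one side of C1-C9, and the E-alkene `F/[CH:1]=[CH:9]/[Cl:3]` has them on opposite sides. The atoms and their connections are identical in the two products, and the arrangement around C1-C9 is all that tells them apart. Each path is one reaction step with one transition state of its own.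

Open questions for this pair, to keep me honest. On the Z-alkene path, has H1-C1 gone as far as H1-C9 at the transition state, or has one of them moved on? Do the two transition states differ in bond changes, or in charge, and on which atom? How high is each barrier? Which path comes out favoured, and by what gap? Does any charge go along with the barrier? And what about the reaction energies of the two alkenes?

Transition states next, and a note on the terms: the charges are IAO charges and the bond orders are of Wiberg's kind, in the IAO basis, at B3LYP-D3(BJ)/def2-SVP. For the moving hydrogen, H1-C1 and H1-C9 are about equally far along at the Z-alkene transition state. Setting the two saddle points side by side, the two paths are about the same in the mean share of their change in bond order that the two forming and breaking bonds have made, the charge on H1, the charge on C9 and the synchronicity, all at the transition state. One quantity still to check sits on C1, the carbon that gives up H1. There, the charge on C1 at the E-alkene transition state, 0.16 e, is more positive than that at the Z-alkene transition state, 0.12 e. Keep that charge gap in mind for the end of these notes.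

Now the energies, and the convention for them: the level is ωB97M-V/def2-TZVP//B3LYP-D3(BJ)/def2-SVP in the gas phase and the energies are given in electronic energy, unless something else is named; a barrier is counted from the reactant at its lowest located minimum. Both paths start from `FC[C]Cl`. Going through the two saddle points, from the Z-alkene path to the E-alkene path the barrier in electronic energy above the reactant at its lowest located minimum at ωB97M-V/def2-TZVP//B3LYP-D3(BJ)/def2-SVP in the gas phase goes up by 3.7 kcal/mol, from 8.9 kcal/mol to 12.6 kcal/mol. For the verdict, the Z-alkene path is favoured over the E-alkene path, of the paths computed.

Does the charge on C1 at the transition state go along with the barrier here?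

In this pair the lower barrier in electronic energy above the reactant at its lowest located minimum at ωB97M-V/def2-TZVP//B3LYP-D3(BJ)/def2-SVP in the gas phase goes with the less positive charge on C1 at the transition state.

Now the reaction energies. For the two alkenes, the reaction energy in electronic energy between the separate, relaxed molecules of the two sides at ωB97M-V/def2-TZVP//B3LYP-D3(BJ)/def2-SVP in the gas phase on the Z-alkene path, -55.7 kcal/mol, and that on the E-alkene path, -54.9 kcal/mol, are about the same. One last entry for later: the barrier in electronic energy above the reactant at its lowest located minimum at B3LYP-D3(BJ)/def2-SVP in the gas phase on the Z-alkene path, 8.7 kcal/mol, is lower than that on the E-alkene path, 13.1 kcal/mol.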